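Two bonds change as drawn in `s1c(cnc1-c1[c:8](c(n2c(c(N3C(=O)OCCC3)cc(N3CCN(CC3)C)c2)n1)=O)[O-:6])Cc1ccc(cc1)F.[CH3:3][Cl:2]>>c1(ccc(Cc2sc(nc2)-c2[c:8]([O:6][CH3:3])c(n3c(c(cc(N4CCN(C)CC4)c3)N3CCCOC3=O)n2)=O)cc1)F.[Cl-:2]`: O6-C3 forms and C3-Cl2 breaks. The step is an SN2 attack on an alkyl halide by an aryloxide. In the reactants, O6 bears the formal negative charge and is bonded to C8, a carbon of a six-membered ring that stands next to a ring carbonyl group. C3 is a methyl carbon bonded to Cl2. In the products, O6 is bonded to both C8 and C3, and the formal negative charge stands on Cl2, now a lone chloride ion. The rest of the substrate, with its piperazine ring, its thiazole ring and its fluorophenyl group, is drawn identically on both sides. How high is the barrier of this step, and how does its number depend on the kind of energy and on the zero of the count? Throughout, barriers count from the separate molecules, as gas-phase electronic energy, if nothing else is said. Behind both energies and geometries stands a neural network potential, OrbMol v2. The calculation gives this step a barrier of 14.4 kcal/mol, in electronic energy, above the separate molecules. The next kind of energy available here is free energy, and its low modes need a word. In the treatment after Grimme, the entropy of each vibration lies between that of a harmonic oscillator and that of a free rotor, the softer vibrations lying closer to the rotor, while zero-point energy and enthalpy stay harmonic. With that treatment, the step carries a barrier of 26.6 kcal/mol, in free energy (low modes treated after Grimme, 298 K, 1 atm), above the separate molecules. In free energy, the barrier from the separate molecules is 12.2 kcal/mol higher than in electronic energy. From where is the barrier counted: from the separate molecules, or from the pair that the two partners form? The saddle point also carries a barrier of 23.6 kcal/mol, in electronic energy, above the complex of both partners. From the complex of both partners the electronic barrier is 9.2 kcal/mol higher than from the isolated molecules. The same saddle point carries a barrier of 25.1 kcal/mol, in free energy, above the complex of the two partners. The path was traced from one starting conformer. The potential stands in for ωB97M-V in def2-TZVPD.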